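The forecaster could see the structures, the bonds that change, the level and the medium; it could see no number of the calculation. The reaction as drawn is `[cH:4]1[c:1]([c:10](C=C2C(=O)OC(c3ccccc3)OC2=O)cc[c:7]1[O:11][CH2:6][CH:5]=[CH2:3])Br>>[C:10]1(C=C[C:7]([C@@H:4]([CH2:3][CH:5]=[CH2:6])[C:1]=1Br)=[O:11])C=C1C(=O)OC(c2ccccc2)OC1=O`. As drawn, the step is a Claisen shift of an allyl aryl ether.

In the reactant, O11 joins the ring carbon C7 to the allyl chain, which runs from C6 through C5 to the terminal carbon C3. The ring carbon C4 stands between C7 and C1, and C1 bears the bromine. C10, the ring carbon next to C1 and opposite C7, carries the alkylidene dione group. C3-C4 forms, C6-O11 breaks and the allyl double bond moves from C3-C5 to C5-C6, so C7 bears a ketone oxygen in the product, while C4 carries a hydrogen and the allyl chain.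

The forecaster reasoned that the step would pay for the loss of the benzene ring, and it expected much of that cost to appear at the saddle point. The forecaster expected little net effect from the bromine on C1. The forecaster thought that the alkylidene dione group would pull electron density from O11 and loosen C6-O11. It also thought that the same group would make C4 less nucleophilic toward C3. The forecaster judged that these two effects would largely cancel, with a small net change from the parent allyl phenyl ether. The forecaster expected the barrier to carry these points, and it guessed a value for it. At the transition state, C6-O11 should be stretched, and C3-C4 should be long because attack on a ring carbon would be reluctant.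

A neural network potential named OrbMol v2 supplied both energies and geometries. Barriers count from the reactant-side minimum, as gas-phase electronic energy. The calculation finds a barrier that comes to 37.7 kcal/mol. The blind guess of 36.0 kcal/mol for the barrier lay 1.7 kcal/mol too low. The step also has a reaction energy of 9.2 kcal/mol between the minima at either end. The path was followed from a single starting conformer.

Now the bonds. The bond orders are Wiberg values, from GFN2-xTB. Around the ring, the computed structure has a bond order of 1.18 for C7-C4 at the saddle, a bond order of 1.26 for C1-C4 and a bond order of 1.46 for C10-C1. For the oxygen and the allyl chain, the computed values are a bond order of 1.44 for O11-C7, a bond order of 1.47 for C5-C6 and a bond order of 1.46 for C3-C5.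

The bond that breaks has C6-O11 at 1.43 Å at the path's start. Next come a bond order of 0.33 for C6-O11 at the saddle point and a C6-O11 distance of 2.05 Å in the transition state. The forecast of 2.12 Å for C6-O11 proved 0.07 Å too long. The bond that forms has a C3-C4 distance of 1.56 Å at the path's product end. Beside that stand a bond order of 0.35 for C3-C4 at the saddle and a C3-C4 distance of 2.15 Å in the transition structure. The guess of 2.32 Å for C3-C4 was 0.17 Å too long. The potential was trained to match ωB97M-V/def2-TZVPD. To agree with DFT on similar steps, the energy of the saddle point was lowered by three tenths of a kcal/mol.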